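`CC(C)(C)[N:2](C)[O:3][CH:1](C)O`

Bond to make, C1-N2; bond to break, C1-O3; the whole step as drawn: `CC(C)(C)[N:2](C)[O:3][CH:1](C)O>>CC(C)(C)[N+:2](C)([O-:3])[CH:1](C)O`. This step is classed by the bonds that change in it: a carbon-nitrogen bond forms and a carbon-oxygen bond breaks; the other members are steps that start from one molecule, taken from two public data sets and computed anew, that share this pattern. Of a structure only the changing bonds, and which of them have an atom in common, decide on membership; 10 non-hydrogen atoms is the largest member's size.

Note to self, reading the reactant from the left: it is one open-chain molecule with ten non-hydrogen atoms and no formal charges. Its reacting core is the chain C1-O3-N2. C1 bears one hydrogen, a methyl group, a hydroxyl group and O3, so this carbon has two oxygens on it. Those four groups are all different, and the drawing specifies no configuration at C1. O3 has two single bonds, one to C1 and one to N2. N2 is a neutral nitrogen with three single bonds: to O3, to a methyl group and to a tert-butyl group, whose central carbon carries three methyl groups. C1 is the atom that the two changing bonds share, and its two partners, N2 and O3, are directly bonded to each other.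

The product is an amine oxide, and the new thing in it is the C1-N2 bond. N2 now bears four different groups and a formal plus charge, O3 is bonded to N2 alone and bears a formal minus charge, and C1 has N2 in the place of O3, with the hydroxyl oxygen as its one remaining oxygen.

In this class one molecule passes through the saddle point; its barriers here are measured from the minimum at the reactant end of the path, at B3LYP-D3(BJ)/def2-SVP, on that level's own geometries and harmonic frequencies, the gas ideal at 1 atm, 298.15 K. The Gibbs free energy of activation is the electronic barrier plus the changes in zero-point energy and thermal enthalpy, plus the entropy term, which is minus the temperature times the change in entropy. This step's barrier goes from 70.7 kcal/mol in electronic energy to 69.4 kcal/mol in free energy: by -1.3 kcal/mol. In the 111 steps counted for this class the median correction is -1.6 kcal/mol, four in five from -2.4 kcal/mol to -0.5 kcal/mol; this step's correction lies inside that range. On a further step of the class take 1.6 kcal/mol off the electronic barrier and keep a margin of 1.1 kcal/mol: that held in at least four of five counted steps. Applied here the rule yields 69.1 kcal/mol, the calculation 69.4 kcal/mol; that leaves 0.3 kcal/mol, which is inside the margin.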